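Which bonds have to be made and broken in the step `Br[C:8]([CH:9]=[CH2:6])=[CH2:3].COC[C:5](C)=[S:2]>>COC[C@:5]1(C)[CH2:6][CH:9]=[C:8](Br)[CH2:3][S:2]1`, and what stands at the reacting atoms on each side? As drawn, from left to right, this step is a hetero-Diels-Alder reaction of a diene with a thiocarbonyl compound. C6-C5 and C3-S2 have to be made, and these two are the new bonds of the product side; no pair of atoms comes apart entirely. At the thiocarbonyl end, C5-S2 drops to a single bond. In the diene, C8-C3 drops to a single bond, C6-C9 drops to a single bond and C9-C8 rises to a double bond. The diene `[CH2:6]=[CH:9][C:8](=[CH2:3])Br` is a chain of four carbons, C3, C8, C9 and C6, with a bromine atom on C8. C3 and C6 are methylene ends, and C9 bears one hydrogen. The other reactant, `COC[C:5](C)=[S:2]`, has sulfur atom S2 double-bonded to C5, which bears a methyl group and a methoxymethyl group. The product `COC[C@:5]1(C)[CH2:6][CH:9]=[C:8](Br)[CH2:3][S:2]1` is a six-membered ring of C5, C6, C9, C8, C3 and S2, with sulfur as its one heteroatom. In it C5 is bonded to S2, C6, the methyl group and the methoxymethyl group, four different neighbours, and is drawn as a stereocentre of one configuration. Both levels are run on one set of geometries, from B3LYP-D3(BJ)/def2-SVP; each reaction energy is taken between the separate, relaxed molecules of the two sides; electronic energies in the gas phase are used throughout. The reaction energy of this step is -41.8 kcal/mol at B3LYP-D3(BJ)/def2-SVP, -36.1 kcal/mol at B3LYP-D3(BJ)/def2-TZVP: the reaction energy shifts by +5.7 kcal/mol. Among the 160 steps counted for this class, shifts run from +4.4 kcal/mol to +6.3 kcal/mol in eight cases of ten, with a median of +5.4 kcal/mol; this step, one of those counted, lies inside that span. On a further step of the class, add 5.4 kcal/mol to the value at B3LYP-D3(BJ)/def2-SVP, and the result estimates that step's reaction energy at B3LYP-D3(BJ)/def2-TZVP, usually to within 1.0 kcal/mol, that span's farthest reach from its median; the margin tells how well the one level can stand in for the other in this class, not how accurate either is. Worked on this step, -41.8 kcal/mol plus 5.4 kcal/mol makes -36.4 kcal/mol; at B3LYP-D3(BJ)/def2-TZVP the calculation gives -36.1 kcal/mol, 0.3 kcal/mol away, inside the margin; taken over unchanged, the value at B3LYP-D3(BJ)/def2-SVP would lie 5.7 kcal/mol from the one at B3LYP-D3(BJ)/def2-TZVP.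

How often such an estimate holds was counted on some computed cases of the class; for further cases it may hold less often.

This step's reaction energy is better taken from ωB97M-V/def2-TZVP, which on the same geometries gives -43.8 kcal/mol.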